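`COC[C@:8]1(C)[CH:2]=[CH:9][CH2:5][S:1]1(=O)=O`

Start at the sulfur atom, S1, and look at what sits on it and next to it. It carries two oxygens and is bonded to two carbons, C8 and C5. C8 is a quaternary carbon with a methyl group and a methoxymethyl group, and its fourth bond goes to C2. C5 is a plain methylene, joined to C9. C2 and C9 each carry one hydrogen, and between them you see the ring's double bond. Count round the ring and you get five atoms, four carbons and one sulfur. Here is the reaction as drawn: `COC[C@:8]1(C)[CH:2]=[CH:9][CH2:5][S:1]1(=O)=O>>COC/[C:8](C)=[CH:2]/[CH:9]=[CH2:5].O=[S:1]=O`. The right-hand side holds two molecules, the diene `C=C/C=C(\C)COC` and sulfur dioxide `O=S=O`. As drawn, from left to right, this step is a cheletropic loss of sulfur dioxide from a 3-sulfolene to a diene.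

Which bonds have to change? Read the two sides of the arrow against each other. C8-S1 breaks, and C5-S1 breaks. The sulfur atom leaves with its two oxygens as a small molecule of its own. In the carbon chain, C8-C2 rises to a double bond, C9-C5 rises to a double bond, and C2-C9 drops to a single bond. The methyl and methoxymethyl groups stay on C8 on both sides of the arrow.

What would you expect from these structures alone? One forecaster worked blind, with no number from the calculation. The forecaster reasoned that both bonds to S1 would break in the same event, and it concluded that the path would run in one concerted stage. The forecaster thought that C8 and C5 would behave differently. The forecaster argued that C8-S1 should be the weaker bond, because the two alkyl groups on C8 should stabilise the partial radical or cationic character building there. The bond at the unsubstituted methylene was expected to be stronger. From this the forecaster concluded that C8-S1 would lengthen first and that C5-S1 would follow. The forecaster thought that such rings would need strong heating, and it guessed the barrier from that. The two groups on C8 should lower that barrier slightly against the parent ring. The forecaster assumed that the conjugation of the diene would develop gradually, and it judged that the transition state should be central.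

Now follow me along the path, from the ring at one end towards the diene and sulfur dioxide at the other. Energies are given in electronic energy at B3LYP-D3(BJ)/def2-SVP in the gas phase, unless something else is named, and a barrier is counted from the minimum at the reactant end of the path. Bond orders are Wiberg bond orders in the IAO basis.

How high is the pass? The calculation finds a barrier in electronic energy above the minimum at the reactant end of the path at B3LYP-D3(BJ)/def2-SVP in the gas phase that comes to 22.6 kcal/mol. Beside it stands a barrier in electronic energy above the minimum at the reactant end of the path at ωB97M-V/def2-TZVP//B3LYP-D3(BJ)/def2-SVP in the gas phase that comes to 36.0 kcal/mol. For the height, the blind forecast of 31.0 kcal/mol for the barrier in electronic energy above the minimum at the reactant end of the path at B3LYP-D3(BJ)/def2-SVP in the gas phase lies 8.4 kcal/mol over the calculated value.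

Where on the path does the pass lie? The transition state comes at 44% of the stretch of the path in which the bonds change. As to its place, the blind forecast that the transition state would be central holds: judged by how far the bond changes have come, the transition state is central.

Do the two bonds to sulfur go one after the other, or do they move as a pair? Take each bond in turn. C8-S1 reaches half of its change at 40% of the stretch of the path in which the bonds change. C5-S1 reaches half of its change at 40% of that stretch. On the sequence, the blind forecast that C8-S1 would change before C5-S1 along the path does not hold: along the path C5-S1 and C8-S1 change together. The forecast that the path would run in one stage holds: along the path the bonds change in one stage.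

What does the molecule look like a short way past the saddle? Watch the two bonds to sulfur, each with its length and its bond order. 50% into the stretch of the path in which the bonds change, the electronic energy at B3LYP-D3(BJ)/def2-SVP in the gas phase stands at 22.2 kcal/mol above the minimum at the reactant end of the path; C8-S1 is 2.41 Å long (bond order 0.25), C5-S1 is 2.44 Å long (0.26). And what is left of those two bonds at the far edge of the stretch? 98% into that stretch the energy stands at 9.0 kcal/mol; C8-S1 is 2.82 Å long (bond order 0.04), C5-S1 is 3.00 Å long (0.04). The point at 98% of that stretch is not the path's end: its energy stands 9.1 kcal/mol above the minimum at the product end of the path. The whole step carries a reaction energy in electronic energy between the minima at the two ends of the path at B3LYP-D3(BJ)/def2-SVP in the gas phase that comes to -0.1 kcal/mol. With the geometries unchanged, a better level, ωB97M-V/def2-TZVP, gives this step a reaction energy of +10.3 kcal/mol. In electronic energy the step is therefore uphill, not downhill.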